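`CC[C@:8]1(C=O)[CH2:2][C:4](=O)[O:1]1`

Four bonds have to change here, C2-C8, O1-C4, C2-C4 and C8-O1: find each of them in the reaction as drawn, `CC[C@:8]1(C=O)[CH2:2][C:4](=O)[O:1]1>>CC[C:8](C=O)=[O:1].O=[C:4]=[CH2:2]`. As drawn, from left to right, this step is a [2+2] cycloreversion of a beta-lactone to a ketene and a carbonyl compound.

What is the reactant? It is a four-membered ring built from C8, C2, C4 and O1, and the bonds just named are exactly its four ring bonds. C4 is the carbonyl carbon of the lactone: it carries an oxygen outside the ring by a double bond and is joined to the ring oxygen O1. C2 is a methylene group between C4 and C8. And C8? It is the stereocentre as drawn, and it bears four different partners: O1, C2, an ethyl group and a formyl group.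

What has to happen to the ring? C2-C8 breaks. O1-C4 breaks. These two bonds lie opposite each other in the ring. And the other two ring bonds? C2-C4 rises to a double bond, and C8-O1 rises to a double bond. Each pair of atoms that carries a new double bond in the products is a pair already joined by a single bond in the ring. The ethyl and formyl groups change none of their bonds.

What comes out? Two molecules. One is the ketene `[CH2:2]=[C:4]=O`, where C4 holds two double bonds, one to the methylene carbon C2 and one to its carbonyl oxygen. The other is `CC[C:8](=[O:1])C=O`, where C8 is a ketone carbon with a double bond to O1, and it is a stereocentre no longer.

Both barriers count from the reactant at its lowest located minimum, at B3LYP-D3(BJ)/def2-SVP in the gas phase, with geometries and harmonic frequencies of that level; in this class one molecule passes through the saddle point. The energy that vibrations keep at absolute zero, the zero-point energy, differs between starting point and saddle point: that difference is added. This reaction's barrier: 52.1 kcal/mol in electronic energy, 49.4 kcal/mol with zero-point energy; the correction is -2.7 kcal/mol. 166 reactions counted for the class: a median correction of -3.0 kcal/mol, four in five between -3.5 kcal/mol and -2.6 kcal/mol. What to try on a further reaction of the class: take off 3.0 kcal/mol, allow a margin of 0.5 kcal/mol; at least four cases in five stayed inside that. For this reaction the median correction gives 49.1 kcal/mol, the computed barrier 49.4 kcal/mol: a gap of 0.3 kcal/mol, inside the margin.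

How often such an estimate holds was counted on some computed cases of the class; for further cases it may hold less often.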